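Notes on this step, structures before any energies. In `Cl/[CH:6]=[CH:2]/[CH:1]=[CH2:5]` the chlorine sits directly on C6, one end of the four-carbon chain, while the other end, C5, is a bare methylene end; the inner carbons C2 and C1 carry hydrogen alone. The partner is `Clc1ccccc1[CH:9]=[O:4]`: C9 is the aldehyde carbon, O4 is its oxygen, and C9 also carries a phenyl ring with a chlorine on the ring carbon next to the point of attachment. The whole step as drawn is `Cl/[CH:6]=[CH:2]/[CH:1]=[CH2:5].Clc1ccccc1[CH:9]=[O:4]>>Clc1ccccc1[C@@H:9]1[C@H:6](Cl)[CH:2]=[CH:1][CH2:5][O:4]1`.

As drawn, from left to right, this step is a hetero-Diels-Alder reaction of a diene with a heterodienophile.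

Two bonds form: C6-C9 and C5-O4. C6-C2, C1-C5 and C9-O4 each drop to a single bond, and C2-C1 rises to a double bond. In the product, C6 keeps its chlorine and C9 keeps the chlorophenyl ring, on adjacent atoms of a new ring made of C9, C6, C2, C1, C5 and O4, six atoms as drawn, with the oxygen between C5 and C9.

At the saddle point the reacting atoms form a ring of six atoms, endo. That saddle point and the minima on both sides were optimised at B3LYP-D3(BJ)/def2-SVP; M06-2X/def2-TZVP and ωB97X-D/def2-SVP are single points on those geometries. For these notes, the level is B3LYP-D3(BJ)/def2-SVP in the gas phase, the energies are given in electronic energy and a barrier is counted from the separated molecules, unless something else is named.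

Open questions: how far does the barrier differ from level to level, how high is it at each, and what is the reaction energy at each?

Shifts come first. Taking the first of the two single-point levels, with B3LYP-D3(BJ)/def2-SVP as the reference, M06-2X/def2-TZVP//B3LYP-D3(BJ)/def2-SVP gives a barrier, counted from the separated molecules, that is 5.7 kcal/mol higher, in electronic energy in the gas phase. Turning to the second, with B3LYP-D3(BJ)/def2-SVP as the reference, ωB97X-D/def2-SVP//B3LYP-D3(BJ)/def2-SVP gives a barrier, counted from the separated molecules, that is 4.9 kcal/mol higher, in electronic energy in the gas phase.

Now the barriers themselves, the geometry's own level opening the series. The calculation starts from a 19.6 kcal/mol barrier at B3LYP-D3(BJ)/def2-SVP in the gas phase, in electronic energy, above the separated molecules. Next in the series stands a 25.3 kcal/mol barrier at M06-2X/def2-TZVP//B3LYP-D3(BJ)/def2-SVP in the gas phase, in electronic energy, above the separated molecules. Closing it is a 24.5 kcal/mol barrier at ωB97X-D/def2-SVP//B3LYP-D3(BJ)/def2-SVP in the gas phase, in electronic energy, above the separated molecules.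

On to the product side, in the same order of levels. The step comes out with a -24.7 kcal/mol reaction energy at B3LYP-D3(BJ)/def2-SVP in the gas phase, in electronic energy, between the separate, relaxed molecules of the two sides. The next entry is a -25.8 kcal/mol reaction energy at M06-2X/def2-TZVP//B3LYP-D3(BJ)/def2-SVP in the gas phase, in electronic energy, between the separate, relaxed molecules of the two sides. The series closes with a -29.6 kcal/mol reaction energy at ωB97X-D/def2-SVP//B3LYP-D3(BJ)/def2-SVP in the gas phase, in electronic energy, between the separate, relaxed molecules of the two sides.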